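The question is how high the barrier of the step `[N-:6]=[N+:3]=[O:9].COCC[C:2]#[CH:1]>>COCC[c:2]1[n:6][n:3][o:9][cH:1]1` stands and what its transition state looks like.

The forecaster thought that the nitrogen-nitrogen-oxygen molecule on the left would be a very reluctant reactant, with a strongly stabilized pi system and poor polarizability. The step drawn here, read from left to right, is a 1,3-dipolar cycloaddition of nitrous oxide to an alkyne. Partner A is `[N-:6]=[N+:3]=[O:9]`, which bears N3, N6 and O9, and partner B is `[CH:1]#[C:2]CCOC`, which bears C1 and C2.

The drawing can be read directly. In partner A the atoms run N6, N3, O9, with N6 and O9 at the two ends, a formal negative charge on N6 and a formal positive charge on N3. In partner B a triple bond joins C1 and C2; C1 bears a hydrogen, and C2 bears a two-carbon chain ending in a methoxy group. Two bonds form, O9-C1 and N6-C2, and they close a ring of five atoms in the product `COCC[c:2]1[cH:1][o:9][n:3][n:6]1`. In that ring N3 stands between N6 and O9, and C1 and C2 are neighbours.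

The forecaster reasoned that partner A would need a large distortion before it could engage the triple bond. It reasoned that partner B would offer no conjugative activation, because two saturated carbons would separate the ether oxygen from the triple bond. The forecaster judged that both points would push the barrier up. The forecaster reasoned that the negative charge on N6 would make it the more nucleophilic end of partner A (probably a mistake, as in nitrous oxide that end is usually taken to be the oxygen), and that N6 would attack C2 as the more electrophilic carbon. The forecaster thought that oxygen would be the weaker bonding end. It expected N6-C2 to be considerably more advanced at the transition state, and it expected O9-C1 to stay long. The forecaster pictured the transition state as central, since both partners would have to bend before bonding and the forming bonds would still stand away from their product lengths.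

Now to the calculation. The path has a single stage. The optimised saddle point has N6-C2 measuring 2.04 Å at the transition state; the forecast of 2.05 Å for N6-C2 is 0.01 Å longer than the calculated value and counts as a hit. For the oxygen end, the same structure has O9-C1 measuring 2.11 Å; the forecast of 2.35 Å for O9-C1 is 0.24 Å longer than the calculated value. For scale, the finished ring has O9-C1 measuring 1.33 Å at the product end of the path and N6-C2 measuring 1.38 Å.

The charges are IAO charges and the bond orders are of Wiberg's kind, in the IAO basis, at B3LYP-D3(BJ)/def2-SVP. On that scale, the bond order of O9-C1 at the transition state, 0.30, is smaller than that of N6-C2, 0.37. The bonds inside the partners show an O9-N3 bond order of 1.43 at the transition state, an N3-N6 bond order of 2.12 and a C1-C2 bond order of 2.47. O9-C1 stands at 25% of its change in bond order, and N6-C2 stands at 30% of its change in bond order. The two forming bonds have made 28% of their change in bond order on average. The blind forecast that the transition state would be central does not hold: the saddle point is early.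

What remains is the energy of reaching that point. Energies are given in electronic energy at B3LYP-D3(BJ)/def2-TZVP//B3LYP-D3(BJ)/def2-SVP in the gas phase and a barrier is counted from the complex of the two partners, unless something else is named. Bending the partners costs energy on both sides: the electronic distortion energy of partner A at B3LYP-D3(BJ)/def2-SVP in the gas phase, 30.6 kcal/mol, is larger than that of partner B, 9.7 kcal/mol. Once the distorted partners meet, the calculation gives an electronic interaction energy of -15.8 kcal/mol between the two distorted partners at the transition state at B3LYP-D3(BJ)/def2-SVP in the gas phase. Turning to the frontier orbitals, the gap from the HOMO of partner A to the LUMO of partner B at B3LYP-D3(BJ)/def2-SVP, 10.4 eV, is larger than the gap from the HOMO of partner B to the LUMO of partner A at B3LYP-D3(BJ)/def2-SVP, 6.5 eV. As for the charge, partner B has given up 0.10 e of charge at the transition state, and partner A has taken up 0.10 e of charge at the transition state. The whole step comes with a reaction energy of -34.8 kcal/mol at B3LYP-D3(BJ)/def2-TZVP//B3LYP-D3(BJ)/def2-SVP in the gas phase, in electronic energy, between the minima at the two ends of the path.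

The height of the climb is the last question. The barrier in electronic energy above the complex of the two partners in the gas phase, always with the saddle point and the minima on both sides as optimised at B3LYP-D3(BJ)/def2-SVP, comes to 27.8 kcal/mol at B3LYP-D3(BJ)/def2-SVP, 31.2 kcal/mol at M06-2X/6-31G(d), 34.9 kcal/mol at M06-2X/def2-TZVP, 27.9 kcal/mol at PBE0-D3(BJ)/def2-SVP and 29.6 kcal/mol at B3LYP-D3(BJ)/def2-TZVP. The blind forecast of 28.0 kcal/mol for the barrier in electronic energy above the complex of the two partners at B3LYP-D3(BJ)/def2-TZVP//B3LYP-D3(BJ)/def2-SVP in the gas phase lies 1.6 kcal/mol under the calculated value and counts as a hit.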